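Student: How do I read this step from its structures, and what should I allow for on the barrier of a next step of the same class?

Tutor: Begin with the groups at the reacting atoms, as drawn in `CC(=O)[C:8]#[N+:6][O-:9].C[C:5]#[CH:3]>>CC(=O)[c:8]1[n:6][o:9][cH:3][c:5]1C`. As drawn, from left to right, this step is a 1,3-dipolar cycloaddition of a nitrile oxide to an alkyne.

The molecule on the left, `CC(=O)[C:8]#[N+:6][O-:9]`, holds a chain of three reacting atoms: C8, N6 and O9. C8 is joined to N6 by a triple bond, and N6 is joined to O9 by a single bond. N6 carries a formal plus charge and O9 a formal minus charge. The group on C8 is an acetyl group, whose carbonyl carbon is bonded directly to C8. O9 is terminal and bears nothing else. The other molecule, `C[C:5]#[CH:3]`, is propyne, with two reacting atoms joined by a triple bond. C5 bears a methyl group and C3 bears a hydrogen, so the two ends of the alkyne differ.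

The labels give the pairing. C8, the carbon end of the chain, meets C5, the methyl-bearing end of the alkyne, and O9, the oxygen end, meets C3, the hydrogen-bearing end. Two bonds form: C8-C5 and O9-C3. Written with alternating bonds, the product has C8-N6 as a double bond and C5-C3 as a double bond, each drawn triple in its reactant. The product, `CC(=O)[c:8]1[n:6][o:9][cH:3][c:5]1C`, holds a new five-membered ring in which nitrogen and oxygen are neighbours. N6 and O9 carry no formal charge there, C8 bears the acetyl group, C5 the methyl group and C3 the hydrogen.

Electronic energies in the gas phase, barriers from the separated molecules; both levels on geometries from B3LYP-D3(BJ)/def2-SVP. +2.5 kcal/mol: by so much this step's barrier moves from B3LYP-D3(BJ)/def2-SVP, 9.4 kcal/mol, to B3LYP-D3(BJ)/def2-TZVP, 11.9 kcal/mol. Of its class 107 steps are computed alike: for them that move has a median of +2.8 kcal/mol, and eight of ten lie between +2.2 kcal/mol and +3.7 kcal/mol: this step lies inside that span. A next step of this class computed alike: its barrier at B3LYP-D3(BJ)/def2-SVP plus the class's median, give or take 0.9 kcal/mol, is what to expect at B3LYP-D3(BJ)/def2-TZVP: it held in eight of ten or more of these steps. This step's own sum, 12.2 kcal/mol, misses its barrier at B3LYP-D3(BJ)/def2-TZVP by 0.3 kcal/mol: within the allowance.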